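A ring closure, the forecaster thought on seeing `N/[CH:5]=[C:3](\O)[N:7]=[C:6]=O` and `N[CH:5]1[C:6](=O)[N:7]=[C:3]1O`. I go through the reasoning step by step.

I read the drawing. C5 carries an amino group. Its neighbour C3 carries a hydroxyl group and is bonded to N7. N7 belongs to the isocyanate group, and C6 is the middle carbon of that group. The C5-C6 bond forms, so a ring of four atoms is drawn in the product. C5 has four single bonds there, C3-N7 has become a double bond, and N7-C6 has dropped to a single bond. The carbonyl oxygen stays on C6.

The forecaster reasoned that the amino group and the hydroxyl group push electron density toward C5, but was mistaken about the amino group, which pushes π density toward the far carbon, C3. It reasoned that C6 would be the electrophilic site of the isocyanate. To the forecaster this polar pairing should moderate the barrier. The forecaster argued that the chain from C5 to C6 would have to bend into a square. It thought the enamine conjugation would be given up as C5 became tetrahedral. The forecaster concluded that the cost of the small ring would be paid for the greater part at the transition state. It therefore expected a late transition state with the new bond already close to made. The barrier should then be set by distortion, the forecaster judged, with the polar pairing taking some of it back.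

Now the calculation. I start with geometry, at the saddle point. The reacting atoms form a ring of four atoms there, and the optimised structure shows a C5-C6 distance of 2.07 Å at the transition state. The forecast of 2.00 Å for C5-C6 is 0.07 Å shorter than the calculated value and counts as a hit. For scale, the closed ring has a C5-C6 distance of 1.58 Å at the product end of the path.

Next question: how far have the bonds come? A convention is needed: the charges are IAO charges and the bond orders are of Wiberg's kind, in the IAO basis, at B3LYP-D3(BJ)/def2-SVP. I find a C5-C6 bond order of 0.39 at the transition state. Around the ring stand a C3-C5 bond order of 1.22, a C3-N7 bond order of 1.28 and an N7-C6 bond order of 1.37. On a scale from reactant to product, C5-C6 stands at 42% of its change in bond order. As for the course of the path, along the path the bonds change in one stage. That settles where the saddle point lies: the blind forecast that the transition state would be late does not hold: this is a central transition state.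

Now energies. Another convention: unless something else is named, an energy here is an electronic energy at ωB97M-V/def2-TZVP on geometries from B3LYP-D3(BJ)/def2-SVP in the gas phase, and a barrier is counted from the minimum at the reactant end of the path. What does the closure cost overall? The ring product comes with a 5.8 kcal/mol reaction energy in electronic energy between the minima at the two ends of the path at ωB97M-V/def2-TZVP//B3LYP-D3(BJ)/def2-SVP in the gas phase. Then the climb. One functional yields a 32.5 kcal/mol barrier in electronic energy above the minimum at the reactant end of the path at B3LYP-D3(BJ)/def2-SVP in the gas phase. A second yields a 32.2 kcal/mol barrier in electronic energy above the minimum at the reactant end of the path at M06-2X/def2-TZVP//B3LYP-D3(BJ)/def2-SVP in the gas phase. The third, the one I keep, yields a 28.9 kcal/mol barrier in electronic energy above the minimum at the reactant end of the path at ωB97M-V/def2-TZVP//B3LYP-D3(BJ)/def2-SVP in the gas phase. The blind forecast of 30.0 kcal/mol for the barrier in electronic energy above the minimum at the reactant end of the path at ωB97M-V/def2-TZVP//B3LYP-D3(BJ)/def2-SVP in the gas phase lies 1.1 kcal/mol over the calculated value and counts as a hit.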